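Take the drawing and look at which groups sit on the reacting atoms: `O=[C:1]1[CH2:9]/[C:6](=C\Cc2ccccc2)[O:8]1>>O=[C:1]=[O:8].C(Cc1ccccc1)=[C:6]=[CH2:9]`. As drawn, from left to right, this step is a loss of carbon dioxide from a 4-alkylidene beta-lactone to an allene. What do you see in the reactant? A four-membered ring of C1, C9, C6 and O8. C1 is a carbonyl carbon, with a doubly bonded oxygen outside the ring and single bonds to O8 and C9. C9 is a methylene carbon joined to C1 and C6. And C6? It bears O8 and C9 in the ring and, outside it, a double bond to a carbon that carries one hydrogen and a benzyl group. Which bonds must change? C9-C1 breaks, and O8-C6 breaks. C1-O8 rises to a double bond, and C9-C6 rises to a double bond. What leaves the ring? C1 with O8 and its carbonyl oxygen, as `O=C=O`. The other product, `[CH2:9]=[C:6]=CCc1ccccc1`, has C6 doubly bonded to both C9 and the carbon bearing the benzyl group. The geometries are those optimised in the gas phase, and a solvent model enters by single-point energies on them; barriers are told in electronic energy, at B3LYP-D3(BJ)/def2-SVP; the zero of every barrier is the reactant at its lowest located minimum. In the gas phase this step's barrier is 47.5 kcal/mol; in a conductor-like polarizable continuum model of acetonitrile it is 44.5 kcal/mol; that makes a shift of -3.0 kcal/mol. Looking at all 60 counted steps of this class, the shifts centre on a median of -2.1 kcal/mol, with eight of ten inside -3.6 kcal/mol to -0.5 kcal/mol; this step, itself counted, lies within that span. As for a further step of this class, to get the barrier in the conductor-like model of acetonitrile, take 2.1 kcal/mol off the one in the gas phase; the margin on that is 1.6 kcal/mol, the span's greatest distance from the median; no error of a continuum model is in that margin, only the spread of the shift; more than half of the median shift is margin here (1.6 kcal/mol of 2.1 kcal/mol): the direction carries to a further step, the size much less so. Worked through for this step, 47.5 kcal/mol less 2.1 kcal/mol equals 45.4 kcal/mol, beside 44.5 kcal/mol computed in the conductor-like model of acetonitrile; the two lie 0.9 kcal/mol apart, inside the margin; with nothing taken off the gap would be 3.0 kcal/mol.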